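I start with the drawing: `CC/[CH:9]=[N+:3](/C)[O-:6].C1C[CH:1]=[CH:4]1>>CC[C@@H:9]1[N:3](C)[O:6][C@H:1]2CC[C@@H:4]12`. C9 carries an ethyl group and one hydrogen. It is double-bonded to N3, which carries a methyl group and O6. N3 has the formal plus charge and O6 the formal minus charge. C1 and C4 each carry one hydrogen and a ring methylene, and they sit in a four-membered ring. I count two bonds that must form: C9-C4 and O6-C1. C9-N3 drops to a single bond. C4-C1 drops to a single bond. As drawn, from left to right, this step is a 1,3-dipolar cycloaddition of a nitrone to an alkene. The transition state is endo, and its reacting atoms form a ring of five atoms.

How high should the climb be? The forecaster reasoned that the four-membered ring would make this alkene readier to react than an open-chain one. It reasoned that the ethyl group on C9 would raise the barrier a little. And how much energy should the step release? The forecaster expected a clear release because two new sigma bonds would replace two pi bonds. The forecaster thought that opening the alkene would free some ring energy as well. The forecaster argued that the fused bicyclic product and the lost nitrone delocalization would hand part of that gain back.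

I need a real number now. Here the level is ωB97M-V/def2-TZVP//B3LYP-D3(BJ)/def2-SVP in the gas phase, energies are told in electronic energy and a barrier is measured from the separated molecules, save where something else is named. The climb comes out as a barrier of 16.1 kcal/mol at ωB97M-V/def2-TZVP//B3LYP-D3(BJ)/def2-SVP in the gas phase, in electronic energy, above the separated molecules. The blind forecast of 17.0 kcal/mol for the barrier in electronic energy above the separated molecules at ωB97M-V/def2-TZVP//B3LYP-D3(BJ)/def2-SVP in the gas phase turned out 0.9 kcal/mol too high, which counts as a hit.

Next I keep the structures and change the method. One set of structures, the saddle point and the minima on both sides as optimised at B3LYP-D3(BJ)/def2-SVP, gives a barrier in electronic energy above the separated molecules in the gas phase of 10.8 kcal/mol at B3LYP-D3(BJ)/def2-SVP, 14.2 kcal/mol at PBE0-D3(BJ)/def2-TZVP, 12.7 kcal/mol at ωB97X-D/def2-SVP and 16.1 kcal/mol at ωB97M-V/def2-TZVP. I set two of these against the geometry's own method. Set against B3LYP-D3(BJ)/def2-SVP, PBE0-D3(BJ)/def2-TZVP//B3LYP-D3(BJ)/def2-SVP raises the barrier, counted from the separated molecules, by 3.4 kcal/mol; both barriers are in electronic energy in the gas phase. Now the second method on that footing. Set against B3LYP-D3(BJ)/def2-SVP, ωB97X-D/def2-SVP//B3LYP-D3(BJ)/def2-SVP raises the barrier, counted from the separated molecules, by 1.9 kcal/mol; both barriers are in electronic energy in the gas phase.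

Last for the barrier, I change one more thing. Going from the gas phase to a conductor-like polarizable continuum model of acetonitrile at B3LYP-D3(BJ)/def2-SVP, in electronic energy, raises the barrier, counted from the separated molecules, by 2.6 kcal/mol. Going from the gas phase to the SMD (solvation model based on density) continuum model of acetonitrile at B3LYP-D3(BJ)/def2-SVP, in electronic energy, raises the barrier, counted from the separated molecules, by 2.7 kcal/mol. The second solvent gets the same two models. Going from the gas phase to a conductor-like polarizable continuum model of toluene at B3LYP-D3(BJ)/def2-SVP, in electronic energy, raises the barrier, counted from the separated molecules, by 1.4 kcal/mol. Going from the gas phase to the SMD (solvation model based on density) continuum model of toluene at B3LYP-D3(BJ)/def2-SVP, in electronic energy, raises the barrier, counted from the separated molecules, by 2.2 kcal/mol.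

The step leads to the bicyclic product `CC[C@H]1[C@@H]2CC[C@@H]2ON1C`. The path closes with a -33.2 kcal/mol reaction energy at ωB97M-V/def2-TZVP//B3LYP-D3(BJ)/def2-SVP in the gas phase, in electronic energy, between the minima at the two ends of the path. The geometry's own method gives a -29.1 kcal/mol reaction energy at B3LYP-D3(BJ)/def2-SVP in the gas phase, in electronic energy, between the minima at the two ends of the path. The separate molecules give a -38.7 kcal/mol reaction energy at ωB97M-V/def2-TZVP//B3LYP-D3(BJ)/def2-SVP in the gas phase, in electronic energy, between the separate, relaxed molecules of the two sides. The blind forecast of -30.0 kcal/mol for the reaction energy in electronic energy between the separate, relaxed molecules of the two sides at ωB97M-V/def2-TZVP//B3LYP-D3(BJ)/def2-SVP in the gas phase turned out 8.7 kcal/mol too high.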